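Let us begin with what the forecaster had on the board and what it lacked. It had the two drawn structures, `C[C:8](=[CH:2]/N)/[CH:3]=[CH:4]/N` going to `CC1=CC(N)C1N`, the list of bonds that change, and the method to be used. It had no energy, no distance and no bond order from any calculation.

What can all of us read off the drawing? The chain runs C2, C8, C3, C4. An amino group stands on C2 and another on C4, and C8 carries the methyl group. C2-C4 forms, which makes a ring of four atoms. C8-C2 drops to a single bond. C3-C4 drops to a single bond. C8-C3 rises to a double bond. In the product both amino groups stand on saturated ring carbons, and the methyl group still stands on the double bond.

Now the forecaster's line of thought. The forecaster reasoned that closing the open chain gives up conjugation and should therefore cost energy. It reasoned that the two amino groups would stabilise the open chain through conjugation, and that this support would be gone in the ring. The forecaster concluded that the closure should be endothermic and that the barrier should stand on top of that cost. The methyl group was thought to be a spectator. The forecaster thought the amino groups might ease the twisting of the chain ends, but it expected the barrier to remain high all the same. For the geometry, the forecaster argued that an endothermic closure should have a transition state that looks like the ring. It pictured the chain ends already turned, and it expected the new bond to be shortened yet still longer than a single bond.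

Now we turn to the calculation, and we take the geometry before the energies. At the saddle point the calculation gives C2-C4 at 2.18 Å at the transition state, and further on it gives C2-C4 at 1.59 Å at the product end of the path. A word on definitions: the charges are IAO charges and the bond orders are of Wiberg's kind, in the IAO basis, at B3LYP-D3(BJ)/def2-SVP. For the bond that closes the ring the calculation gives a C2-C4 bond order of 0.47 at the transition state. Around the ring it gives a C8-C2 bond order of 1.27, a C8-C3 bond order of 1.56 and a C3-C4 bond order of 1.25. As for the course of the path, along the path the bonds change in one stage.

How high is the climb? For the convention, barriers are counted from the minimum at the reactant end of the path; unless something else is named they are given in electronic energy, in the gas phase, at ωB97M-V/def2-TZVP//B3LYP-D3(BJ)/def2-SVP. The calculation gives a 45.6 kcal/mol barrier in electronic energy above the minimum at the reactant end of the path at ωB97M-V/def2-TZVP//B3LYP-D3(BJ)/def2-SVP in the gas phase. For the closure as a whole it gives a reaction energy of 12.7 kcal/mol in electronic energy between the minima at the two ends of the path at ωB97M-V/def2-TZVP//B3LYP-D3(BJ)/def2-SVP in the gas phase.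

We go through the items one at a time. On the barrier: the blind forecast of 46.0 kcal/mol for the barrier in electronic energy above the minimum at the reactant end of the path at ωB97M-V/def2-TZVP//B3LYP-D3(BJ)/def2-SVP in the gas phase came out 0.4 kcal/mol too high, which counts as a hit. On the length of the new bond: the blind forecast of 2.15 Å for C2-C4 at the transition state came out 0.03 Å too short, which counts as a hit. On the position of the transition state: the blind forecast that the transition state would be late does not hold: the transition state is central.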